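`C=[CH:7][O:8][C:3](C)=O`

A methylene end and H7 sit on C7, a methyl group and a carbonyl oxygen sit on C3, and O8 bridges these two carbons in the step `C=[CH:7][O:8][C:3](C)=O>>C[CH:3]=O.C=[C:7]=[O:8]`. What changes in this step is this: a carbon-hydrogen bond forms, a carbon-hydrogen bond breaks, a carbon-oxygen bond breaks and a carbon-oxygen single bond becomes a double bond; the class of this step holds steps that start from one molecule, taken from two public data sets and computed anew, that share one pattern of such changes with it. Of a structure only the changing bonds, and which of them have an atom in common, decide on membership; 9 non-hydrogen atoms is the largest member's size.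

What is the one molecule at the start? It is vinyl acetate, `C=[CH:7][O:8][C:3](C)=O`, an ester with a carbon-carbon double bond between its methylene end and C7.

Which bonds change, and between which atoms? H7 passes from C7 to C3: C7-H7 breaks and C3-H7 forms. C3-O8 breaks as well, and C7-O8 rises to a double bond.

What shape do the reacting atoms take at the saddle point? There C3, H7, C7 and O8 form a ring of four atoms.

What comes out of the step? Two molecules come out. One is acetaldehyde, `C[CH:3]=O`, in which C3 now bears the former H7 beside its methyl group and carbonyl oxygen. The other is ketene, `C=[C:7]=[O:8]`, in which C7 now bears two double bonds, one to the methylene carbon and one to O8.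

The geometries come from B3LYP-D3(BJ)/def2-SVP; the barriers, electronic energies in the gas phase, count from the minimum at the reactant end of the path.

73.1 kcal/mol at B3LYP-D3(BJ)/def2-SVP, 74.6 kcal/mol at ωB97M-V/def2-TZVP: this step's barrier moves by +1.5 kcal/mol between the two. Of its class 64 steps are computed alike: for them that move has a median of +2.5 kcal/mol, and eight of ten lie between +1.3 kcal/mol and +4.9 kcal/mol: this step lies inside that span. For a next step of this class computed alike, add the class's median to its barrier at B3LYP-D3(BJ)/def2-SVP and allow 2.4 kcal/mol either way for the barrier at ωB97M-V/def2-TZVP: of the steps counted, eight of ten or more bear that out. If nothing is added, this step's barrier at B3LYP-D3(BJ)/def2-SVP is 1.5 kcal/mol off the one at ωB97M-V/def2-TZVP; the class's median added gives a sum of 75.6 kcal/mol, 1.0 kcal/mol away: within the allowance. The 64 steps counted include this step.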